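The ring of `C[C:8]1(C)[C:5](=O)[O:3][C@H:9]1c1ccc([N+](=O)[O-])cc1` is built from C8, C5, O3 and C9. C8 carries two methyl groups and no hydrogen. C5 is a carbonyl carbon, with its carbonyl oxygen outside the ring. O3 links C5 to C9, and C9 carries one hydrogen and a benzene ring with a nitro group in the para position.

What do these atoms become? The step as drawn is `C[C:8]1(C)[C:5](=O)[O:3][C@H:9]1c1ccc([N+](=O)[O-])cc1>>C[C:8](C)=[CH:9]c1ccc([N+](=O)[O-])cc1.O=[C:5]=[O:3]`. As drawn, from left to right, this step is a loss of carbon dioxide from a beta-lactone ([2+2] cycloreversion to an alkene).

Which bonds change? C8-C5 breaks, and C9-O3 breaks. C8-C9 rises to a double bond, and O3-C5 rises to a double bond. The two methyl groups stay on C8, and the hydrogen and the nitrophenyl ring stay on C9, so `CC(C)=Cc1ccc([N+](=O)[O-])cc1` carries all of these groups at its double bond. C5 leaves with O3 and its carbonyl oxygen as `O=C=O`.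

Where does the energy of this path come from? The saddle point and the minima on both sides were optimised at B3LYP-D3(BJ)/def2-SVP, and each other level is a single point on those geometries. For the energies, the level is B3LYP-D3(BJ)/def2-SVP in the gas phase and the energies are given in electronic energy, unless something else is named; a barrier is counted from the reactant at its lowest located minimum. Three questions stay open. How far does each other level shift the barrier? How high is the barrier at each level? And what reaction energy belongs to each?

Start with the shifts, and with the dispersion term: at B3LYP-D3(BJ)/def2-SVP, in electronic energy, the D3(BJ) dispersion term moves the barrier, counted from the reactant at its lowest located minimum, by 0.6 kcal/mol, which counts as about the same. Now the basis set: in electronic energy in the gas phase, the change from B3LYP-D3(BJ)/def2-SVP to B3LYP-D3(BJ)/def2-TZVP//B3LYP-D3(BJ)/def2-SVP lowers the barrier, counted from the reactant at its lowest located minimum, by 3.0 kcal/mol. Three levels remain. In electronic energy in the gas phase, the change from B3LYP-D3(BJ)/def2-SVP to M06-2X/6-311+G(d,p)//B3LYP-D3(BJ)/def2-SVP raises the barrier, counted from the reactant at its lowest located minimum, by 7.2 kcal/mol. In electronic energy in the gas phase, the change from B3LYP-D3(BJ)/def2-SVP to PBE0-D3(BJ)/def2-TZVP//B3LYP-D3(BJ)/def2-SVP raises the barrier, counted from the reactant at its lowest located minimum, by 3.0 kcal/mol. In electronic energy in the gas phase, the change from B3LYP-D3(BJ)/def2-SVP to ωB97X-D/def2-SVP//B3LYP-D3(BJ)/def2-SVP raises the barrier, counted from the reactant at its lowest located minimum, by 8.7 kcal/mol.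

That settles the shifts, and the barriers themselves come next, in the same order of levels. Taken level by level, with the saddle point and the minima on both sides kept as optimised at B3LYP-D3(BJ)/def2-SVP, the barrier in electronic energy above the reactant at its lowest located minimum in the gas phase comes to 39.2 kcal/mol at B3LYP-D3(BJ)/def2-SVP, 39.8 kcal/mol at B3LYP/def2-SVP, 36.2 kcal/mol at B3LYP-D3(BJ)/def2-TZVP, 46.4 kcal/mol at M06-2X/6-311+G(d,p), 42.2 kcal/mol at PBE0-D3(BJ)/def2-TZVP and 47.9 kcal/mol at ωB97X-D/def2-SVP.

The last question concerns the two sides of the step. The calculation assigns the step a reaction energy in electronic energy between the separate, relaxed molecules of the two sides at B3LYP-D3(BJ)/def2-SVP in the gas phase that comes to -11.5 kcal/mol and a reaction energy in electronic energy between the separate, relaxed molecules of the two sides at B3LYP/def2-SVP//B3LYP-D3(BJ)/def2-SVP in the gas phase that comes to -16.7 kcal/mol. Next come a reaction energy in electronic energy between the separate, relaxed molecules of the two sides at B3LYP-D3(BJ)/def2-TZVP//B3LYP-D3(BJ)/def2-SVP in the gas phase that comes to -17.6 kcal/mol and a reaction energy in electronic energy between the separate, relaxed molecules of the two sides at M06-2X/6-311+G(d,p)//B3LYP-D3(BJ)/def2-SVP in the gas phase that comes to -11.0 kcal/mol. The remaining two are a reaction energy in electronic energy between the separate, relaxed molecules of the two sides at PBE0-D3(BJ)/def2-TZVP//B3LYP-D3(BJ)/def2-SVP in the gas phase that comes to -9.5 kcal/mol and a reaction energy in electronic energy between the separate, relaxed molecules of the two sides at ωB97X-D/def2-SVP//B3LYP-D3(BJ)/def2-SVP in the gas phase that comes to -6.7 kcal/mol.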